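`Cl[C:7]([CH:1]=[C:8]=[O:3])=[O:5].C=C[CH:9]=[O:2]>>C=C[C@@H:9]1[O:5][C:7](Cl)=[CH:1][C:8](=[O:3])[O:2]1`

`FC(F)(F)[C:7]([CH:1]=[C:8]=[O:3])=[O:5].C=C[CH:9]=[O:2]>>C=C[C@@H:9]1[O:5][C:7](C(F)(F)F)=[CH:1][C:8](=[O:3])[O:2]1`

The pair shown is made of two reactions of a single class: from left to right as drawn, a [4+2] cycloaddition of an alpha-oxoketene with a carbonyl compound to a 1,3-dioxin-4-one each time.

The single change between the two structures lies on C7: the chloro member bears a chlorine atom there, the trifluoromethyl member a trifluoromethyl group, joined to C7 through its carbon atom. On the left-hand side of each reaction stand two separate molecules. One is an open chain in which C7 carries the changed group, a double bond to O5 and a single bond to C1; C1 is joined by a double bond to C8, which is doubly bonded to O3, and this is the ketene unit. The other is an aldehyde with a vinyl group on C9, which holds a double bond to O2. On the right-hand side stands one molecule, a six-membered ring running through O5, C7, C1, C8, O2 and C9, with O3 outside the ring on C8. Two bonds form, O5-C9 and C8-O2. C7-C1 rises to a double bond, while O5-C7, C1-C8 and C9-O2 each drop to a single bond. The changed group stands on C7 on each side, an atom whose bonds change, and O5, one end of the new bond O5-C9, is next to C7.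

Only the medium changes; the reaction energies stay electronic and at B3LYP-D3(BJ)/def2-SVP; for both members the reaction energy is taken between the separate, relaxed molecules of the two sides, right-hand side less left-hand side; reaction energies are ranked with their signs, the more negative being the lower, and not ranked at 1.0 kcal/mol or less apart; the four numbers rest on the structures optimised in the gas phase. For the reaction energy in the gas phase the calculation returns -16.4 kcal/mol for the chloro member and -27.7 kcal/mol for the trifluoromethyl member; the trifluoromethyl member's reaction energy is the lower of the two, by 11.3 kcal/mol. In a conductor-like polarizable continuum model of toluene the reaction energy of the chloro member is -15.6 kcal/mol and that of the trifluoromethyl member -26.3 kcal/mol, so that the trifluoromethyl member lies 10.7 kcal/mol lower. Subtracting the chloro member's reaction energy from the trifluoromethyl member's gives the energy of a formal exchange: the trifluoromethyl member's reaction forwards, the chloro member's backwards. Between the gas phase and the conductor-like model of toluene the shifts in reaction energy are +0.8 kcal/mol for the chloro member, +1.4 kcal/mol for the trifluoromethyl member; the difference was -11.3 kcal/mol and becomes -10.7 kcal/mol: a change of 0.6 kcal/mol. For this class the count runs over 824 pairs, which draw on 468 reactions: the median shift of a reaction energy is 0.9 kcal/mol in size, the median change of a difference 0.3 kcal/mol; eight in ten differences change by 0.6 kcal/mol or less; a lower member is named in the gas phase in 551 pairs; in the conductor-like model of toluene that member stays lower in 524, gives way in none, and the call is too close in 27; that count includes this pair. For one more pair from the class, the difference in the gas phase is kept as the estimate in the conductor-like model of toluene, with 0.6 kcal/mol either way covering eight cases out of ten; of the 551 ranked pairs the ranking survives in 524; single reaction energies are shifted at least twice as much, 0.9 kcal/mol against 0.3 kcal/mol in the median; whether the continuum model is right in itself, these counts do not say. This pair's own difference changes by 0.6 kcal/mol between the two settings, within the rule's 0.6 kcal/mol; the trifluoromethyl member stays the lower member, in the gas phase and in the conductor-like model of toluene.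

How often such an estimate holds was counted on some computed cases of the class; for further cases it may hold less often.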